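`C[Si:2](C)(C)[N:9]1CC[C:1]1=[O:8]>>C[Si:2](C)(C)[O:8][C:1]1=[N:9]CC1`

`COC[C@@H]1C[N:9]([Si:2](C)(C)C)[C:1]1=[O:8]>>COC[C@@H]1C[N:9]=[C:1]1[O:8][Si:2](C)(C)C`

Read from left to right, both reactions drawn here are of one class: each is a 1,3-shift of a silyl group from nitrogen to oxygen.

One substituent separates the two structures: the ring carbon bonded to C1 carries a hydrogen in the hydrogen member and a methoxymethyl group in the methoxymethyl member. Every other atom is the same in both. Each reactant is a four-membered lactam whose ring consists of the nitrogen N9, the carbonyl carbon C1 and two further carbons. A trimethylsilyl group is attached through Si2 to N9, and O8 is the carbonyl oxygen, outside the ring. In both reactions the new Si2-O8 bond forms and the Si2-N9 bond breaks. In the same step, C1-O8 drops to a single bond and N9-C1 rises to a double bond. The methoxymethyl group is joined through its methylene carbon to the ring, so it stands next to a reacting atom, one bond from C1 and two ring bonds from N9. A ring methylene lies between its ring carbon and N9. Each product keeps the four-membered ring, which now contains the N9-C1 double bond, and carries the trimethylsilyl group on O8, attached to C1.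

Each structure is optimised at B3LYP-D3(BJ)/def2-SVP, and the harmonic frequencies are computed on it at the same level; either member's barrier starts from the reactant at its lowest located minimum; the level B3LYP-D3(BJ)/def2-SVP and the gas phase apply to every barrier here; two barriers that lie 1.0 kcal/mol or less apart count as too close to call; zero-point-corrected means that the zero-point energy of the harmonic vibrations is added to the electronic energy.

In electronic energy one finds a barrier of 38.8 kcal/mol for the hydrogen member and of 39.9 kcal/mol for the methoxymethyl member; the hydrogen member's is the lower by 1.1 kcal/mol.

The hydrogen member's barrier stands at 38.4 kcal/mol and the methoxymethyl member's at 39.4 kcal/mol in the zero-point-corrected energy, a gap of 1.0 kcal/mol: too close to call.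

Going from electronic energy to the zero-point-corrected energy, the barrier of the hydrogen member moves by -0.4 kcal/mol, that of the methoxymethyl member by -0.5 kcal/mol; with its sign, as the methoxymethyl member's barrier less the hydrogen member's, the gap reads +1.1 kcal/mol and then +1.0 kcal/mol: a move of 0.1 kcal/mol.

Taking the counted pairs of the class together, 244 pairs of 171 reactions, a single barrier moves by a median of 0.5 kcal/mol, the gap of a pair by a median of 0.2 kcal/mol, signs left aside; eight of ten gaps stay within 0.3 kcal/mol; the order that is called in electronic energy, in 162 pairs, stands in the zero-point-corrected energy in 151, is turned round in none and is too close to call in 11; the count takes in this pair too.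

Where a further pair of the class comes in, the gap in the zero-point-corrected energy is estimated as the gap in electronic energy, plus or minus 0.3 kcal/mol in eight cases of ten; a barrier by itself moves by 0.5 kcal/mol in the median, at least twice as far as a gap (0.2 kcal/mol); how true the harmonic treatment is lies outside these numbers.

The gap of this pair moves by 0.1 kcal/mol, which lies within the 0.3 kcal/mol that covers eight cases of ten; the order of the two is called in electronic energy and too close to call in the zero-point-corrected energy.

How often such an estimate holds was counted on some computed cases of the class; for further cases it may hold less often.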